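Frontier orbitals open these notes, and for those I need the molecules: partner A is `O=C[c:8]1nc[cH:4][n:2][n:7]1`, which bears N2, C4, N7 and C8, and partner B is `[CH:6]#[C:5]CC(OC)OC`, which bears C5 and C6. Partner A has the HOMO of partner A at -6.9 eV at B3LYP-D3(BJ)/def2-SVP and the LUMO of partner A at -2.9 eV at B3LYP-D3(BJ)/def2-SVP. Partner B has the HOMO of partner B at -7.3 eV at B3LYP-D3(BJ)/def2-SVP and the LUMO of partner B at 1.1 eV at B3LYP-D3(BJ)/def2-SVP. Which pairing of a filled with an empty orbital is the narrow one? The gap from the HOMO of partner A to the LUMO of partner B at B3LYP-D3(BJ)/def2-SVP, 8.0 eV, is larger than the gap from the HOMO of partner B to the LUMO of partner A at B3LYP-D3(BJ)/def2-SVP, 4.4 eV.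

Now the step as drawn: `O=C[c:8]1nc[cH:4][n:2][n:7]1.COC(C[C:5]#[CH:6])OC>>COC(C[c:5]1[cH:4]cn[c:8](C=O)[cH:6]1)OC.[N:2]#[N:7]`. As drawn, from left to right, this step is a Diels-Alder reaction of a triazine or pyridazine with an alkyne in which dinitrogen leaves in the same kinetic step. From the saddle point the path followed at this level leads down to the aromatic ring and dinitrogen and passes the bicyclic adduct's geometry without stopping at a minimum.

Reading the structures: partner A is a six-membered ring with three nitrogens, with N2 and N7 bonded to each other and a formyl group on C8. C4 carries a hydrogen. Partner B ends in a triple bond between C5 and C6. C6 carries a hydrogen, and C5 carries a methylene that leads to a carbon with two methoxy groups. Two bonds form, C8-C6 and C4-C5, and a new six-membered ring closes. Two break, C8-N7 and N2-C4, and N2 and N7 leave as dinitrogen. In the product C6 is bonded to C8, which holds the formyl group, and to C5, which holds the chain.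

Open questions. Do the two new bonds grow in step? Do the two ring bonds give way with them, or only once the new ones exist? Where between the two ends does the saddle point lie, and how high is it?

The optimised saddle point has a single imaginary frequency of 456i cm-1 and lengths of 2.18 Å for C8-C6 and 2.18 Å for C4-C5 and 1.39 Å for C8-N7 and 1.38 Å for N2-C4 at the transition state. For scale, the ring bonds start out as C8-N7 at 1.34 Å at the reactant end of the path and N2-C4 at 1.33 Å. The new bonds finish as C8-C6 at 1.40 Å at the product end of the path and C4-C5 at 1.40 Å.

A word on terms before going on: the bond orders are of Wiberg's kind, in the IAO basis and the charges are IAO charges, at B3LYP-D3(BJ)/def2-SVP. How far has each new bond come? C8-C6 has made 24% of its change in bond order at the transition state, and C4-C5 has made 24% of its change in bond order. Along the path C8-C6 and C4-C5 change together. And the ring bonds? C8-N7 has made 16% of its change in bond order at the transition state, and N2-C4 has made 15% of its change in bond order. As for the sequence, along the path C8-C6 changes before C8-N7, and along the path C4-C5 changes before N2-C4. On average the four forming and breaking bonds stand at 20% of their change in bond order at the transition state, and the saddle point is early. The path runs in two stages through a single transition state, with no minimum between them. Which bonds carry the motion across the saddle point? Of the stretching of the four forming and breaking bonds in the imaginary mode, C8-C6 makes up 48%, and of the stretching of the four forming and breaking bonds in the imaginary mode, C4-C5 makes up 49%.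

Back to the orbitals: which partner gives electrons? Partner B has given up 0.10 e of charge at the transition state, and partner A has taken up 0.10 e of charge at the transition state. Looking at one atom of partner B, C6 goes from -0.23 e on C6 at the reactant end of the path to -0.18 e on C6 at the transition state.

Now the energy. For the convention, what follows is electronic energy at ωB97M-V/def2-TZVP on geometries from B3LYP-D3(BJ)/def2-SVP in the gas phase, with each barrier counted from the separated molecules, wherever nothing else is named. How high is the saddle point? The calculation gives a 21.5 kcal/mol barrier above the separated molecules, in electronic energy at ωB97M-V/def2-TZVP//B3LYP-D3(BJ)/def2-SVP in the gas phase. What does it cost to bend each partner into shape? The 23.1 kcal/mol of electronic energy to distort partner A, the 12.2 kcal/mol of electronic energy to distort partner B and the electronic interaction energy of -17.3 kcal/mol between them add up to the barrier of 18.0 kcal/mol in electronic energy above the separated molecules at B3LYP-D3(BJ)/def2-SVP in the gas phase. Comparing the two partners, the electronic distortion energy of partner B at B3LYP-D3(BJ)/def2-SVP in the gas phase, 12.2 kcal/mol, is smaller than that of partner A, 23.1 kcal/mol. Where does the step end? The computed end of the step is a reaction energy that comes to -106.0 kcal/mol between the separate, relaxed molecules of the two sides, in electronic energy at ωB97M-V/def2-TZVP//B3LYP-D3(BJ)/def2-SVP in the gas phase.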